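Which bonds have to be made and broken in `C[C:7]1(C)[O:5][CH:2]=[C:8]1C(=O)C(F)(F)F>>C[C:7](C)=[C:8](C(=O)C(F)(F)F)[CH:2]=[O:5]`? As drawn, from left to right, this step is a four-electron ring opening of a 2H-oxete. O5-C7 is the bond that breaks, and no new bond joins two atoms that were apart. What is the reactant, then? It is a four-membered ring of O5, C2, C8 and C7, with a double bond between C2 and C8. C7 carries two methyl groups and is bonded to O5 and C8. C2 carries one hydrogen. C8 carries a carbonyl group whose carbon bears a trifluoromethyl group. And what is the product? You now have an open chain in place of the ring. O5-C2 rises to a double bond, and C2 is an aldehyde carbon. C8-C7 rises to a double bond, with the two methyl groups at its C7 end. C2-C8 drops to a single bond. In the product, C8 bears two carbonyl groups: the aldehyde group of C2 and the one with the trifluoromethyl group. Every barrier is taken from the reactant at its lowest located minimum; no structure was relaxed in a solvent model: each such model acts on the gas-phase geometries as they are; the barriers told here are electronic energies, all at B3LYP-D3(BJ)/def2-SVP. For this step the calculation gives a barrier of 18.9 kcal/mol in the gas phase and of 17.6 kcal/mol in a conductor-like polarizable continuum model of toluene, and the shift is -1.3 kcal/mol. Taking the 318 counted steps of the class together, the barrier shifts by a median of -0.9 kcal/mol, in eight of ten steps by -1.3 kcal/mol to -0.4 kcal/mol; this step is one of the counted; it lies at the lower edge of that span. If a further step of this class is in question, take 0.9 kcal/mol off the value in the gas phase, and the result estimates that step's barrier in the conductor-like model of toluene, in most cases within 0.5 kcal/mol, the span's greatest distance from the median; the margin tells how well the one medium's barrier can stand in for the other's, nothing on the continuum model's accuracy; the margin of this class is larger than half of its median shift (0.5 kcal/mol against 0.9 kcal/mol): in eight of ten counted steps the barrier shifts the same way, by -1.3 kcal/mol at one end and -0.4 kcal/mol at the other. Carried out on this step, the rule gives 18.9 kcal/mol less 0.9 kcal/mol, that is 18.0 kcal/mol; computed in the conductor-like model of toluene, the barrier is 17.6 kcal/mol; the gap, 0.4 kcal/mol, lies inside the margin; had nothing been taken off, 1.3 kcal/mol would lie between the two.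

How often such an estimate holds was counted on some computed cases of the class; for further cases it may hold less often.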